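`C[S-:1].COC[CH2:5][Br:3]`

Two bonds change in this step: S1-C5 forms and C5-Br3 breaks. The sulfur S1 of `C[S-]` carries the negative charge and bears one methyl group. C5 is the methylene carbon of `COC[CH2:5][Br:3]` that holds the bromine Br3, and its neighbour is a second methylene group attached to the methoxy oxygen. The products are `COCCSC` and `[Br-:3]`, so the charge ends on Br3. How high is the saddle point between these two sides, and what does the answer depend on? One saddle point can be quoted with several numbers, and a convention comes before any of them: unless something else is named, an energy here is an electronic energy at ωB97M-V/def2-TZVP on geometries from B3LYP-D3(BJ)/ma-def2-SVP (with p functions on hydrogen) in a conductor-like polarizable continuum model of acetonitrile, and a barrier is counted from the separated molecules; the geometries were optimised in that medium too. Under this convention the calculation gives a barrier of 11.8 kcal/mol in electronic energy above the separated molecules at ωB97M-V/def2-TZVP//B3LYP-D3(BJ)/ma-def2-SVP (with p functions on hydrogen) in a conductor-like polarizable continuum model of acetonitrile. What becomes of this value when the motion of the nuclei is counted in? Zero-point energy is the vibrational energy that a molecule keeps even in its ground vibrational state. With this term included, the optimised structures yield a barrier of 11.7 kcal/mol in electronic energy with zero-point energy above the separated molecules at ωB97M-V/def2-TZVP//B3LYP-D3(BJ)/ma-def2-SVP (with p functions on hydrogen) in a conductor-like polarizable continuum model of acetonitrile. The thermal terms of the enthalpy lead to a barrier of 12.0 kcal/mol in enthalpy above the separated molecules at ωB97M-V/def2-TZVP//B3LYP-D3(BJ)/ma-def2-SVP (with p functions on hydrogen) in a conductor-like polarizable continuum model of acetonitrile. The free energy is the next kind, and here the computed value is a barrier of 20.4 kcal/mol in free energy (harmonic, 1 atm) above the separated molecules at ωB97M-V/def2-TZVP//B3LYP-D3(BJ)/ma-def2-SVP (with p functions on hydrogen) in a conductor-like polarizable continuum model of acetonitrile. Treating the low modes in the other way, the same saddle point has a barrier of 21.6 kcal/mol in free energy (low modes after Grimme, 1 atm) above the separated molecules at ωB97M-V/def2-TZVP//B3LYP-D3(BJ)/ma-def2-SVP (with p functions on hydrogen) in a conductor-like polarizable continuum model of acetonitrile. The standard state is a further choice, and for the harmonic treatment it results in a barrier of 18.5 kcal/mol in free energy (harmonic, 1 M) above the separated molecules at ωB97M-V/def2-TZVP//B3LYP-D3(BJ)/ma-def2-SVP (with p functions on hydrogen) in a conductor-like polarizable continuum model of acetonitrile. From where is the barrier counted? The two partners can meet in a complex ahead of the saddle point, and this complex is a starting point of its own. Counted from there, the step has a barrier of 15.1 kcal/mol in electronic energy above the complex of the two partners at ωB97M-V/def2-TZVP//B3LYP-D3(BJ)/ma-def2-SVP (with p functions on hydrogen) in a conductor-like polarizable continuum model of acetonitrile. In free energy the corresponding figure is a barrier of 15.5 kcal/mol in free energy (harmonic, 1 M) above the complex of the two partners at ωB97M-V/def2-TZVP//B3LYP-D3(BJ)/ma-def2-SVP (with p functions on hydrogen) in a conductor-like polarizable continuum model of acetonitrile. How far apart do the two zeros lie on the surface of the geometry optimisation itself? There, counted from the complex of the two partners the barrier in electronic energy at B3LYP-D3(BJ)/ma-def2-SVP (with p functions on hydrogen) in a conductor-like polarizable continuum model of acetonitrile is 2.6 kcal/mol higher than counted from the separated molecules. Keep basis-set superposition in mind: with a double-zeta basis, partners that sit close use each other's basis functions, so the complex and the saddle point both come out a few kcal/mol too low relative to the separated molecules.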